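What barrier and what transition state belong to the step `C/[N+:5]([CH2-:3])=[CH:4]/[C:9](C)=O.CS[C:7]#[C:1]C>>CS[C:7]1=[C:1](C)[CH2:3][N:5](C)[C@@H:4]1[C:9](C)=O`?

The forecaster could see the structures, the bonds that change, the level and the medium. It could see no number of the calculation.

As drawn, from left to right, this step is a 1,3-dipolar cycloaddition of an azomethine ylide to an alkyne.

Partner A is `[CH2-:3]/[N+:5](C)=[CH:4]\[C:9](C)=O`, which bears C3, C4, N5 and C9, and partner B is `C[C:1]#[C:7]SC`, which bears C1 and C7.

Partner A is drawn with a positive nitrogen and a negative C3. N5 carries a methyl group and stands between C3, a methylene end, and C4. C4 carries the acetyl group through C9. In partner B the triple bond C7-C1 has a methylthio group on C7 and a methyl group on C1. Two bonds form, C4-C7 and C3-C1. The triple bond C7-C1 is drawn as a double bond in the product. The product has a five-membered ring that holds the nitrogen, and that nitrogen is neutral there, with three single bonds. C1 keeps its methyl group and C7 its methylthio group, so the ring double bond carries both. C4 is a stereocentre in the product as drawn.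

From these structures the forecaster reasoned that partner A should be the nucleophilic partner. It reasoned that the sulfur lone pair should donate into the triple bond. Partner B would then be electron-rich as well, and the forecaster judged the two partners to be mismatched. The forecaster argued that the acetyl group should lower the donor ability of partner A further. It concluded that this mismatch should push the barrier up.

The forecaster argued that the unsubstituted C3 should be the more nucleophilic end of partner A. It expected a bond from C3 to C1 to leave negative charge on C7, where the sulfur should stabilize it. The forecaster thought that the nitrogen should stabilize the positive character at C4. It expected C3-C1 to be the shorter bond at the saddle point. It expected C4-C7 to stay long, with the acetyl group on C4 and the methylthio group on C7 in the way. Both forming bonds should still be long at the saddle point, and partner B should stay close to its relaxed shape; the forecaster inferred from this an early transition state.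

Now to the calculation. What follows is electronic energy with zero-point energy at B3LYP-D3(BJ)/def2-TZVP on geometries from B3LYP-D3(BJ)/def2-SVP in the gas phase, with each barrier counted from the separated molecules, wherever nothing else is named.

The path has a single stage, and its saddle point carries a single imaginary frequency of 328i cm-1.

The frontier orbitals come next, with the HOMO of partner A at -5.2 eV at B3LYP-D3(BJ)/def2-SVP and the LUMO of partner A at -1.3 eV at B3LYP-D3(BJ)/def2-SVP. Across from them stand the HOMO of partner B at -5.8 eV at B3LYP-D3(BJ)/def2-SVP and the LUMO of partner B at 0.2 eV at B3LYP-D3(BJ)/def2-SVP. The gap from the HOMO of partner B to the LUMO of partner A at B3LYP-D3(BJ)/def2-SVP, 4.5 eV, is smaller than the gap from the HOMO of partner A to the LUMO of partner B at B3LYP-D3(BJ)/def2-SVP, 5.4 eV.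

Bending the two molecules into the geometry of the saddle point has its price: the electronic distortion energy of partner A at B3LYP-D3(BJ)/def2-SVP in the gas phase, 8.8 kcal/mol, is smaller than that of partner B, 10.2 kcal/mol. Against that price stands an electronic interaction energy of -17.6 kcal/mol between the two distorted partners at the transition state at B3LYP-D3(BJ)/def2-SVP in the gas phase.

For the height of the step, the calculation yields a barrier of 5.8 kcal/mol at B3LYP-D3(BJ)/def2-TZVP//B3LYP-D3(BJ)/def2-SVP in the gas phase, in electronic energy with zero-point energy, above the separated molecules. The blind forecast of 16.5 kcal/mol for the barrier in electronic energy with zero-point energy above the separated molecules at B3LYP-D3(BJ)/def2-TZVP//B3LYP-D3(BJ)/def2-SVP in the gas phase proved 10.7 kcal/mol too high.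

The whole step, from one side of the drawn equation to the other, comes out at a -58.0 kcal/mol reaction energy at B3LYP-D3(BJ)/def2-TZVP//B3LYP-D3(BJ)/def2-SVP in the gas phase, in electronic energy with zero-point energy, between the separate, relaxed molecules of the two sides.

The saddle point is the s-cis form: the non-reacting carbonyl group on C4 has its oxygen on the same side of its bond to C4 as the double bond C4-N5.

In this optimised structure the geometry of the new ring begins with C4-C7 measuring 2.58 Å at the transition state. The forecast of 2.65 Å for C4-C7 proved 0.07 Å too long, which counts as a hit.

The other new bond appears with C3-C1 measuring 2.25 Å. The forecast of 2.18 Å for C3-C1 proved 0.07 Å too short, which counts as a hit.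

The finished ring has C4-C7 measuring 1.53 Å at the product end of the path and C3-C1 measuring 1.51 Å.

Charges and bond orders describe the same point. Charges are IAO charges and bond orders are Wiberg bond orders in the IAO basis, at B3LYP-D3(BJ)/def2-SVP.

Between the two molecules, partner A has given up 0.12 e of charge at the transition state, and partner B has taken up 0.12 e of charge at the transition state.

The motion across the saddle point divides up as well: C4-C7 makes up 23% of the stretching of the two forming bonds in the imaginary mode, and C3-C1 makes up 77% of the stretching of the two forming bonds in the imaginary mode.

The partners' own bonds carry a bond order of 2.43 for C7-C1 at the transition state, a bond order of 1.15 for C4-C9 and a bond order of 1.37 for C3-N5.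

The new bonds carry a bond order of 0.18 for C4-C7 and a bond order of 0.29 for C3-C1. C4-C7 has made 18% of its change in bond order, and C3-C1 has made 29% of its change in bond order.

The pair of them comes with a synchronicity of 0.77 at the transition state. The two forming bonds have made 23% of their change in bond order on average at the transition state.

The blind forecast that the transition state would be early holds: the saddle point is early. For steps of this kind the more reliable ωB97M-V/def2-TZVP puts the reaction energy about 11 kcal/mol lower than B3LYP-D3(BJ)/def2-TZVP does, which would make it about -69 kcal/mol with zero-point energy for this step.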